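Question: for the loss of methane from `CC(C)(C)NN`, how high is the barrier at each of the levels applied to the saddle point, and how does each differ from the value at the level of the geometry?

Answer. Start from the labelled reactant `C[C:3](C)([NH:1][NH2:9])[CH3:6]`. C3 is a quaternary carbon that carries three methyl groups, one of them C6, and the nitrogen N1. N1 bears one hydrogen and is joined to the terminal nitrogen N9, which holds two hydrogens, one of them H9. The products are methane, `[CH4:6]`, and `[H]/[N:9]=[NH+:1]\[C-:3](C)C`, in which N9 and N1 are drawn with a double bond, N1 with a positive formal charge and C3 with a negative one. Reading the two sides against each other, C3-C6 breaks, N9-H9 breaks and C6-H9 forms. The methyl group thus leaves C3 and takes up a hydrogen from the nitrogen two atoms away, all in the same step. The saddle point and the minima on both sides of it were optimised at B3LYP-D3(BJ)/def2-SVP in the gas phase; every other level is a single point on those structures.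

Two things are open. How high is the climb to this saddle point at each level? And by how much does each of the other levels differ from the level of the geometry?

One convention is needed for the energies: what follows is electronic energy at B3LYP-D3(BJ)/def2-SVP in the gas phase wherever nothing else is named, with each barrier counted from the minimum at the reactant end of the path. For the climb itself, the barrier in electronic energy above the minimum at the reactant end of the path in the gas phase, always with the saddle point and the minima on both sides as optimised at B3LYP-D3(BJ)/def2-SVP, comes to 65.6 kcal/mol at B3LYP-D3(BJ)/def2-SVP, 65.8 kcal/mol at B3LYP/def2-SVP, 73.3 kcal/mol at M06-2X/def2-TZVP and 73.2 kcal/mol at ωB97M-V/def2-TZVP.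

The reaction energy is the next quantity to ask about. For the geometry's own level the result is a 23.5 kcal/mol reaction energy in electronic energy between the minima at the two ends of the path at B3LYP-D3(BJ)/def2-SVP in the gas phase. Leaving out the dispersion term yields a 21.2 kcal/mol reaction energy in electronic energy between the minima at the two ends of the path at B3LYP/def2-SVP//B3LYP-D3(BJ)/def2-SVP in the gas phase. Next comes a 29.7 kcal/mol reaction energy in electronic energy between the minima at the two ends of the path at M06-2X/def2-TZVP//B3LYP-D3(BJ)/def2-SVP in the gas phase. The fourth value is a 30.5 kcal/mol reaction energy in electronic energy between the minima at the two ends of the path at ωB97M-V/def2-TZVP//B3LYP-D3(BJ)/def2-SVP in the gas phase.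

Now the shifts of the barrier against the level of the geometry, in the same order of levels. Going from B3LYP-D3(BJ)/def2-SVP to B3LYP/def2-SVP//B3LYP-D3(BJ)/def2-SVP, in electronic energy in the gas phase, moves the barrier, counted from the minimum at the reactant end of the path, by 0.1 kcal/mol, which counts as about the same. Going from B3LYP-D3(BJ)/def2-SVP to M06-2X/def2-TZVP//B3LYP-D3(BJ)/def2-SVP, in electronic energy in the gas phase, raises the barrier, counted from the minimum at the reactant end of the path, by 7.7 kcal/mol. Going from B3LYP-D3(BJ)/def2-SVP to ωB97M-V/def2-TZVP//B3LYP-D3(BJ)/def2-SVP, in electronic energy in the gas phase, raises the barrier, counted from the minimum at the reactant end of the path, by 7.6 kcal/mol.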